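`[cH:3]1[cH:4][n:5][n:10][cH:6][n:1]1.CCC[CH:7]=[CH2:9]>>CCC[C@@H:7]1[C@@H:6]2[N:10]=[N:5][C@@H:4]([CH:3]=[N:1]2)[CH2:9]1`

`[cH:3]1[cH:4][n:5][n:10][cH:6][n:1]1.[CH2:9]=[CH2:7]>>[CH:3]1=[N:1][C@@H:6]2[N:10]=[N:5][C@H:4]1[CH2:9][CH2:7]2`

One class holds both reactions shown: taken from left to right as drawn, either one is a Diels-Alder reaction of an azine with an alkene or allene.

One group separates these two reactions: on C7 the propyl member carries a propyl chain, and the hydrogen member carries a hydrogen. On the left-hand side of each stands the same six-membered azine ring, with nitrogens at N1, N5 and N10 and carbons at C3, C4 and C6, beside an alkene whose double bond joins C7 and C9. On the right-hand side of each stands one bicyclic adduct. Two bonds form, C4-C9 and C6-C7, and none breaks. Within the ring the bonds are redrawn: N5-N10 rises to a double bond, and so does C3-N1. C4-N5, N10-C6, C3-C4 and C6-N1 each drops to a single bond, and C9-C7 drops to a single bond too. C4 and C6 are now bridgeheads, linked by three two-atom bridges: N5-N10, C3-N1 and C9-C7. The changed group stands directly on an atom whose bonds change. On the left-hand side of the propyl member it is on the alkene carbon C7; on the right-hand side it is still on C7, now a ring carbon bonded to C6 and C9.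

A reaction energy is, for both members, the difference between the separate, relaxed molecules of the two sides, left-hand side subtracted from right-hand side; the four numbers rest on the structures optimised at B3LYP-D3(BJ)/def2-SVP; a difference of 1.0 kcal/mol or less is too close to call; above that, the lower reaction energy is the more negative or less positive one; the four reaction energies are electronic energies, computed for the gas phase.

At B3LYP-D3(BJ)/def2-SVP, -16.4 kcal/mol is computed as the reaction energy of the propyl member, -18.0 kcal/mol as that of the hydrogen member: the hydrogen member is lower in reaction energy by 1.6 kcal/mol.

The propyl member has a reaction energy of -11.2 kcal/mol at B3LYP-D3(BJ)/def2-TZVP, the hydrogen member one of -13.1 kcal/mol: a difference of 1.9 kcal/mol, and the hydrogen member lies lower.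

Subtracting the propyl member's reaction energy from the hydrogen member's gives the energy of a formal exchange: the hydrogen member's reaction forwards, the propyl member's backwards.

As the level changes, the propyl member's reaction energy shifts by +5.2 kcal/mol, the hydrogen member's by +4.9 kcal/mol; with its sign, the difference is -1.6 kcal/mol before and -1.9 kcal/mol after the change, 0.3 kcal/mol apart.

In this class, where 319 pairs of 277 reactions are counted, signs aside, the median is 5.9 kcal/mol for a reaction energy's shift and 0.6 kcal/mol for a difference's change, and 1.2 kcal/mol bounds the change in eight pairs out of ten; ranking is possible at B3LYP-D3(BJ)/def2-SVP for 233 pairs: at B3LYP-D3(BJ)/def2-TZVP the ranking comes out the same in 206, opposite in none, too close to call in 27; this pair is one of the pairs counted for the class.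

For a pair of the class that was not counted, carry the difference at B3LYP-D3(BJ)/def2-SVP over unchanged; eight times out of ten the difference at B3LYP-D3(BJ)/def2-TZVP lies within 1.2 kcal/mol of that; the ranking is kept in 206 of 233 ranked pairs; for a single reaction energy the median shift is 5.9 kcal/mol: at least twice a difference's 0.6 kcal/mol; the counts compare one setting with the other and give no verdict on either level.

This pair: a change of 0.3 kcal/mol in the difference, within the 1.2 kcal/mol that covers eight pairs in ten; the hydrogen member stays the lower member, at B3LYP-D3(BJ)/def2-SVP and at B3LYP-D3(BJ)/def2-TZVP.

How often such an estimate holds was counted on some computed cases of the class; for further cases it may hold less often.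

On the same geometries the more reliable ωB97M-V/def2-TZVP gives reaction energies of -20.0 kcal/mol for the propyl member and -21.1 kcal/mol for the hydrogen member.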